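All the forecaster could see was the pair of structures, the bonds that change, the level of theory and the medium; it saw no number from the calculation and had only the drawing to reason from. The step as drawn is `C[Si:1](C)(C)[C:6](c1cccc(C#N)c1)=[O:8]>>C[Si:1](C)(C)[O:8][C:6]c1cccc(C#N)c1`. As drawn, from left to right, this step is a 1,2-shift of silicon from carbon to oxygen in an acylsilane. Read it the way anyone at the bench would. On the left, Si1, with its three methyl groups, stands on C6, and C6 also carries the aryl ring and a double bond to O8. The ring has a cyano group in the meta position. On the right, Si1 stands on O8, and C6 is left with two bonds, one to the ring and one to O8. Si1-O8 forms, Si1-C6 breaks, and C6-O8 drops to a single bond in the same step.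

The forecaster pictured Si1 bridging C6 and O8 in a three-membered arrangement on its way across. It reasoned that silicon would tolerate such a bridge well. The forecaster thought the high affinity of silicon for oxygen would keep the step within reach in spite of the carbene it makes. It thought the aryl ring and the oxygen lone pair would both feed the empty orbital at C6. It expected the meta cyano group to weaken that feed slightly and to raise the barrier a little. The forecaster judged the carbene to lie considerably above the ketone in energy. It concluded that the transition state should look like the product, and it pictured the bond from Si1 to C6 as substantially broken and the bond from Si1 to O8 as mostly formed. The forecaster guessed a figure for the barrier and one for each of the two distances at the saddle point, and it expected a late transition state.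

Now to what the calculation does with this molecule. The energy comes first. Barriers are counted from the reactant at its lowest located minimum; unless something else is named they are given in enthalpy, in the gas phase, at ωB97M-V/def2-TZVP//B3LYP-D3(BJ)/def2-SVP. For the two ends of the step, the calculation arrives at a reaction energy of 20.9 kcal/mol in enthalpy between the separate, relaxed molecules of the two sides at ωB97M-V/def2-TZVP//B3LYP-D3(BJ)/def2-SVP in the gas phase. The climb to the saddle point comes out as a barrier in enthalpy above the reactant at its lowest located minimum at ωB97M-V/def2-TZVP//B3LYP-D3(BJ)/def2-SVP in the gas phase that comes to 28.1 kcal/mol. The blind forecast of 30.0 kcal/mol for the barrier in enthalpy above the reactant at its lowest located minimum at ωB97M-V/def2-TZVP//B3LYP-D3(BJ)/def2-SVP in the gas phase came out 1.9 kcal/mol too high, which counts as a hit. The path runs in one stage.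

Next come the two distances at the saddle point, taken one bond at a time. In the new bond the calculation has Si1-O8 at 1.75 Å at the product end of the path, and the optimised saddle point has Si1-O8 at 1.89 Å at the transition state. The forecast of 1.85 Å for Si1-O8 came out 0.04 Å too short, which counts as a hit. On the carbon side the path starts from Si1-C6 at 1.95 Å at the reactant end of the path and then shows Si1-C6 at 2.05 Å at the transition state. The forecast of 2.35 Å for Si1-C6 came out 0.30 Å too long.

Bond orders and charges give a second look at the same point. The bond orders are of Wiberg's kind, in the IAO basis and the charges are IAO charges, at B3LYP-D3(BJ)/def2-SVP. Silicon begins with 1.03 e on Si1 at the reactant end of the path and then carries 1.23 e on Si1 at the transition state. The carbon begins with 0.11 e on C6 at the reactant end of the path and then carries 0.02 e on C6 at the transition state. The oxygen begins with -0.39 e on O8 at the reactant end of the path and then carries -0.46 e on O8 at the transition state. The optimised saddle point holds an Si1-O8 bond order of 0.39, an Si1-C6 bond order of 0.48 and a C6-O8 bond order of 1.58. On the bond-order scale, Si1-O8 has covered 57% of the way to its product bond order, and Si1-C6 has covered 43% of the way to its product bond order. On average the two forming and breaking bonds stand at 50% of their change in bond order. The blind forecast that the transition state would be late does not hold: the saddle point is central.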